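`[CH:2]#[N+:6][O-:1].CCS(=O)(=O)[C:7]#[N:9]>>CCS(=O)(=O)[c:7]1[o:1][n:6][cH:2][n:9]1`

`Br[C:2]#[N+:6][O-:1].CCS(=O)(=O)[C:7]#[N:9]>>CCS(=O)(=O)[c:7]1[o:1][n:6][c:2](Br)[n:9]1`

Read from left to right, both reactions drawn here are of one class: each is a 1,3-dipolar cycloaddition of a nitrile oxide to a cyano group.

One atom separates the two structures: the hydrogen member carries a hydrogen on C2 of the nitrile oxide, and the bromo member carries a bromine there. The rest of the drawing is common to both members. In the nitrile oxide, C2 is triple-bonded to N6, and N6, with a formal positive charge, is singly bonded to O1, with a formal negative charge. The partner is ethylsulfonyl cyanide: a sulfur bearing an ethyl group and two oxygens, and joined to C7 of the cyano group, where C7 is triple-bonded to N9. In each member, two bonds form: C2-N9 is a new bond on one side, and O1-C7 is a new bond on the other. No bond breaks outright in the drawing, while C2-N6 and N9-C7 each go from triple to double. The changed group stands directly on C2, an atom that gains a bond. The products are rings of five atoms, running C7, O1, N6, C2, N9 and back to C7, with no formal charges left. The ethylsulfonyl group stands on C7 of each ring. C2 keeps the hydrogen in the hydrogen member's product and the bromine in the bromo member's product.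

No structure is optimised anew in the solvent model: the geometries are the gas-phase ones; the numbers compared are electronic energies at B3LYP-D3(BJ)/def2-SVP; the zero of both barriers is the separated molecules; two barriers that lie 1.0 kcal/mol or less apart count as too close to call. The hydrogen member's barrier stands at 7.5 kcal/mol and the bromo member's at 4.2 kcal/mol in the gas phase; between the two lies a gap of 3.3 kcal/mol, the bromo member being the lower. In a conductor-like polarizable continuum model of acetonitrile the barrier is 11.1 kcal/mol for the hydrogen member and 7.9 kcal/mol for the bromo member, a gap of 3.2 kcal/mol with the bromo member as the lower. The barriers move by +3.6 kcal/mol for the hydrogen member and by +3.7 kcal/mol for the bromo member between the gas phase and the conductor-like model of acetonitrile; the bromo member's barrier less the hydrogen member's makes a gap of -3.3 kcal/mol before the change and of -3.2 kcal/mol after, a move of 0.1 kcal/mol. For the 60 pairs counted in this class, which 45 reactions make up, a gap moves by 0.2 kcal/mol in the median where a barrier moves by 4.0 kcal/mol (sizes alone), and by 0.7 kcal/mol or less in eight pairs of ten; of the 44 pairs whose gap is called in the gas phase, the order in the conductor-like model of acetonitrile is the same in 38, the reverse in none and too close to call in 6; this pair is among those counted. Turning to a further pair of the class, the gap in the gas phase stands for the gap in the conductor-like model of acetonitrile, give or take 0.7 kcal/mol in eight cases of ten; the barriers themselves move at least twice as far: 4.0 kcal/mol in the median against 0.2 kcal/mol; how true the continuum model is lies outside these numbers. Worked on this pair: a move of 0.1 kcal/mol, within the allowance of 0.7 kcal/mol; the order of the two holds, with the bromo member the lower in the gas phase as in the conductor-like model of acetonitrile.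

How often such an estimate holds was counted on some computed cases of the class; for further cases it may hold less often.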